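`C[S@@:3]([CH2:6][CH3:9])=[N:2]S(=O)(=O)c1ccc(Br)cc1`

Which bonds have to be made and which broken, among H9, N2, C9, C6 and S3, in `C[S@@:3]([CH2:6][CH3:9])=[N:2]S(=O)(=O)c1ccc(Br)cc1>>[CH2:9]=[CH2:6].C[S:3][NH:2]S(=O)(=O)c1ccc(Br)cc1`?

As drawn, from left to right, this step is a syn elimination of a sulfilimine over five centres, the nitrogen taking the beta hydrogen, giving an alkene and a sulfenamide.

H9-N2 forms, while H9-C9 and C6-S3 break. H9 passes from C9 to N2, and C6 leaves S3. C9-C6, drawn single on the left, rises to a double bond on the right.

What is the molecule on the left? The reactant `[CH3:9][CH2:6][S@:3](C)=[N:2]S(=O)(=O)c1ccc(Br)cc1` is a sulfilimine. S3 carries a methyl group, an ethyl group bound through C6, and a double bond to N2, and it is drawn with a defined configuration. C6 is the methylene carbon of the ethyl group, with two hydrogens. C9 is the methyl end of that group, with three hydrogens, and H9 is one of them. N2 carries a sulfonyl group, whose sulfur bears two oxygens and a benzene ring with a bromine para to the sulfonyl group.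

What stands on the right? There are two molecules. The alkene `[CH2:9]=[CH2:6]` is ethene, made of C9 and C6, each with two hydrogens. The sulfenamide `C[S:3][NH:2]S(=O)(=O)c1ccc(Br)cc1` has S3 between its methyl group and N2, and N2 now carries the former H9 as well as the sulfonyl group.

How do the reacting atoms differ between the two sides? N2 has two neighbours on the left and three on the right. The sulfur-nitrogen bond is drawn double on the left and single on the right.

A reaction energy is the difference between the separate, relaxed molecules of the two sides; the geometries come from B3LYP-D3(BJ)/def2-SVP and stay the same at both levels; all energies are electronic energies in the gas phase.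

From B3LYP-D3(BJ)/def2-SVP to B3LYP-D3(BJ)/def2-TZVP this step's reaction energy goes from 0.8 kcal/mol to 5.9 kcal/mol: the reaction energy shifts by +5.1 kcal/mol.

Over 39 counted steps of this class, the shift has its median at +3.2 kcal/mol; +2.1 kcal/mol to +4.9 kcal/mol holds eight of ten; this step is among those counted and lies over that span.

On a further step of the class, the reaction energy at B3LYP-D3(BJ)/def2-TZVP is estimated as the one at B3LYP-D3(BJ)/def2-SVP plus 3.2 kcal/mol, allowing 1.7 kcal/mol (how far the span above reaches from its median); it is the shift's spread that the margin measures: how near either level comes to the true value is another matter.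

Worked on this step, 0.8 kcal/mol plus 3.2 kcal/mol makes 4.0 kcal/mol; the value computed at B3LYP-D3(BJ)/def2-TZVP is 5.9 kcal/mol; 1.9 kcal/mol apart, outside the margin.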